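`C=[CH:7]/[C:1](N)=[C:9](/C)[O:4]C`

C7-O4, C1-C7, C9-O4 and C9-C1 are the bonds that get made, broken or changed in `C=[CH:7]/[C:1](N)=[C:9](/C)[O:4]C>>C=[CH:7][O:4]C.C[C:9]#[C:1]N`. Sorted by what happens to the bonds, this step stands with steps that start from one molecule, from a public data set, recomputed alike, in which likewise a carbon-oxygen bond forms, a carbon-carbon bond breaks, a carbon-oxygen bond breaks and a carbon-carbon double bond becomes a triple bond. For the class it counts which bonds change and which of them share an atom, nothing else in the molecule; no member has more than 10 non-hydrogen atoms.

The reactant is an open-chain diene, uncharged, built on the double bond C9-C1. C1 carries an amino group and the vinyl group whose inner carbon is C7, with a methylene end beyond it. C9 carries a methyl group and the methoxy oxygen O4. As drawn, the vinyl group and O4 stand on the same side of that double bond, and the amino group and the methyl group share the other side. C7 bears one hydrogen; it is joined to C1 and has no bond to O4 in the reactant. At the saddle point the reacting atoms C7, C1, C9 and O4 form a ring of four atoms. C1-C7 breaks and C9-O4 breaks, C7-O4 forms, and C9-C1 rises to a triple bond. One molecule gives two. One product is methyl vinyl ether, where C7 now bears O4 in place of C1. The other is an ynamine, where C1 now bears the amino group and C9 the methyl group, on the two ends of the new triple bond.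

Counted from the minimum at the reactant end of the path: electronic energies, gas phase, geometries from B3LYP-D3(BJ)/def2-SVP throughout. Between B3LYP-D3(BJ)/def2-SVP and ωB97M-V/def2-TZVP this step's barrier moves by +4.3 kcal/mol: from 89.7 kcal/mol to 94.0 kcal/mol. Of its class 87 steps are computed alike: for them that move has a median of +0.3 kcal/mol, and eight of ten lie between -4.0 kcal/mol and +4.1 kcal/mol: this step lies over the upper end of that span. The class's median move is small, +0.3 kcal/mol, so it is the allowance that counts; for a next step computed alike expect the barrier at ωB97M-V/def2-TZVP within 4.3 kcal/mol of its barrier at B3LYP-D3(BJ)/def2-SVP plus the class's median: in the class itself that held for eight of ten or more of the steps. This step's own barriers, 89.7 kcal/mol at B3LYP-D3(BJ)/def2-SVP and 94.0 kcal/mol at ωB97M-V/def2-TZVP, differ by 4.3 kcal/mol; once the median is added the distance is 4.0 kcal/mol (the sum: 90.0 kcal/mol): within the allowance; the allowance is the longer of the span's two sides from the median, so a step beyond the end nearer the median can still lie within the allowance. This step is one of the 87 steps counted.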